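`O=c1o[cH:7][cH:1][cH:4][c:3]1C(F)(F)F.FC(F)(F)[C:8]#[CH:2]>>O=C1O[C@@H:7]2[CH:1]=[CH:4][C@@:3]1(C(F)(F)F)[C:8](C(F)(F)F)=[CH:2]2`

`O=c1o[cH:7][cH:1][cH:4][c:3]1C(F)(F)F.O=[N+]([O-])c1ccc([C:8]#[CH:2])cc1>>O=C1O[C@H:7]2[CH:1]=[CH:4][C@:3]1(C(F)(F)F)[C:8](c1ccc([N+](=O)[O-])cc1)=[CH:2]2`

The pair shown is made of two reactions of a single class: from left to right as drawn, a Diels-Alder reaction of a 2-pyrone with an alkyne each time.

Same in the trifluoromethyl member and the 4-nitrophenyl member: the pyrone `O=c1o[cH:7][cH:1][cH:4][c:3]1C(F)(F)F` stands on the left-hand side, a six-membered ring of five carbons and one oxygen. C7 is bonded to the ring oxygen, the carbonyl carbon lies between that oxygen and C3, and C3 carries the pyrone's own trifluoromethyl group. Its partner on the left-hand side is a terminal alkyne, with C8 triple-bonded to C2 and a hydrogen on C2.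

The right-hand side of each member is one molecule, `O=C1O[C@@H:7]2[CH:1]=[CH:4][C@@:3]1(C(F)(F)F)[C:8](C(F)(F)F)=[CH:2]2` and `O=C1O[C@H:7]2[CH:1]=[CH:4][C@:3]1(C(F)(F)F)[C:8](c1ccc([N+](=O)[O-])cc1)=[CH:2]2`, with C7 and C3 as bridgeheads. Three two-atom bridges link them: C1 and C4, C2 and C8, the ring oxygen and the carbonyl carbon.

For both members, C3-C8 forms and C7-C2 forms. C8-C2 drops to a double bond. C1-C7 drops to a single bond, C3-C4 drops to a single bond, and C4-C1 rises to a double bond. No bond breaks outright.

The one changed group stands on C8: a trifluoromethyl group in the trifluoromethyl member, a 4-nitrophenyl group in the 4-nitrophenyl member. The latter is attached through a ring carbon, and its nitro group lies further off, on the opposite ring carbon. On the left-hand side the group sits on an alkyne carbon. On the right-hand side it sits on that same atom, C8, bonded to C3 and double-bonded to C2.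

At neither level is a structure relaxed again: reactants and products stand as optimised at B3LYP-D3(BJ)/def2-SVP; a reaction energy is, for both members, the difference between the separate, relaxed molecules of the two sides, left-hand side subtracted from right-hand side; the four reaction energies are electronic energies, computed for the gas phase; two reaction energies within 1.0 kcal/mol of each other are too close to call; otherwise the more negative one is named as the lower.

At B3LYP-D3(BJ)/def2-SVP the reaction energy of the trifluoromethyl member is -39.7 kcal/mol and that of the 4-nitrophenyl member -33.6 kcal/mol; the trifluoromethyl member's reaction energy is the lower of the two, by 6.1 kcal/mol.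

At B3LYP-D3(BJ)/def2-TZVP, -30.2 kcal/mol is computed as the reaction energy of the trifluoromethyl member, -25.3 kcal/mol as that of the 4-nitrophenyl member, so that the trifluoromethyl member lies 4.9 kcal/mol lower.

The difference, the 4-nitrophenyl member's reaction energy less the trifluoromethyl member's, is what a formal exchange would cost or give: the 4-nitrophenyl member's reaction forwards together with the trifluoromethyl member's backwards.

Putting B3LYP-D3(BJ)/def2-TZVP in place of B3LYP-D3(BJ)/def2-SVP shifts the trifluoromethyl member's reaction energy by +9.5 kcal/mol and the 4-nitrophenyl member's by +8.3 kcal/mol; the difference reads +6.1 kcal/mol at B3LYP-D3(BJ)/def2-SVP and +4.9 kcal/mol at B3LYP-D3(BJ)/def2-TZVP and so changes by 1.2 kcal/mol.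

From 315 reactions of this class 533 pairs were formed and counted: a reaction energy shifts by 7.0 kcal/mol in the median, a difference by 0.5 kcal/mol (sizes only); eight in ten differences change by 1.0 kcal/mol at most; ranking is possible at B3LYP-D3(BJ)/def2-SVP for 414 pairs: at B3LYP-D3(BJ)/def2-TZVP the ranking comes out the same in 377, opposite in none, too close to call in 37; that count includes this pair.

If the pair is a new one of this class, the difference at B3LYP-D3(BJ)/def2-SVP is kept as the estimate at B3LYP-D3(BJ)/def2-TZVP, with 1.0 kcal/mol either way covering eight cases out of ten; the ranking is kept in 377 of 414 ranked pairs; the 0.5 kcal/mol of a difference compares with 7.0 kcal/mol for a reaction energy on its own: at least double; what is measured is the change of level, not the error of either level.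

This pair's own difference changes by 1.2 kcal/mol between the two settings, outside the rule's 1.0 kcal/mol; the ranking is the same both times: the trifluoromethyl member lies lower at B3LYP-D3(BJ)/def2-SVP and at B3LYP-D3(BJ)/def2-TZVP.

How often such an estimate holds was counted on some computed cases of the class; for further cases it may hold less often.

B3LYP-D3(BJ)/def2-TZVP puts the reaction energies too high: on the same geometries ωB97M-V/def2-TZVP gives -40.9 kcal/mol for the trifluoromethyl member and -36.2 kcal/mol for the 4-nitrophenyl member.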